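`Cc1ccc([C:1]#[N+:5][CH-:2][CH:7]=[C:4](C)[CH3:9])cc1`

A para-tolyl ring sits on the nitrile carbon C1 of the reactant, and two methyl groups sit on the far vinyl carbon C4, one of them being C9, which carries the hydrogen H9: `Cc1ccc([C:1]#[N+:5][CH-:2][CH:7]=[C:4](C)[CH3:9])cc1>>Cc1ccc(/[CH:1]=[N:5]/[CH:2]=[CH:7]\[C:4](C)=[CH2:9])cc1`. As drawn, from left to right, this step is a [1,6] shift of hydrogen from a methyl group, cis to the dipole on the far carbon of the vinyl group, to the nitrile carbon of a C-vinyl nitrile ylide, giving a 2-azatriene. The reactant is a neutral molecule drawn with two formal charges, positive on N5 and negative on C2. C2 bears one hydrogen and is joined to the vinyl carbon C7. C1 bears no hydrogen in the reactant: its neighbours are the aryl ring and N5, to which it is triply bound. The H9-C9 bond breaks and the H9-C1 bond forms, and the hydrogen crosses from one end of the chain to the other, over C4, C7, C2 and N5. C9-C4 rises to a double bond, C4-C7 drops to a single bond, and C7-C2 rises to a double bond. The product carries no formal charges: C1 now bears the former H9 and is doubly bound to N5, C9 is a terminal methylene carbon, and the new C7-C2 double bond is drawn with N5 and C4 cis. Geometries from B3LYP-D3(BJ)/def2-SVP; on them electronic energies in the gas phase, barriers from the reactant at its lowest located minimum. This step's barrier reads 12.5 kcal/mol at B3LYP-D3(BJ)/def2-SVP and 15.3 kcal/mol at ωB97M-V/def2-TZVP, a move by +2.8 kcal/mol. In its class 166 steps are computed alike, median move +2.8 kcal/mol; eight of ten are found in the span from +2.0 kcal/mol to +3.6 kcal/mol: this step lies inside that span. Take the barrier at B3LYP-D3(BJ)/def2-SVP of a next step computed alike and add the median of its class; the barrier at ωB97M-V/def2-TZVP should lie within 0.8 kcal/mol of that: the sum lay that near in eight of ten or more of the steps counted. Before anything is added, this step's two barriers stand 2.8 kcal/mol apart; the sum comes to 15.3 kcal/mol with the median, 0.0 kcal/mol away: within the allowance. This step belongs to the 166 steps counted.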